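We begin with the bonds, and for that we put the reaction on the board: `[C@H]1(NC(NC(=C1C(=O)OCC1CCCCC1)[C:3]#[CH:4])=O)c1cc(ccc1)O.c1cc([N:8]=[N+:6]=[N-:7])ccc1OC>>c1c(ccc(OC)c1)-[n:8]1[cH:4][c:3]([n:7][n:6]1)C1NC(N[C@H](C=1C(OCC1CCCCC1)=O)c1cc(O)ccc1)=O`. C4-N8 forms and C3-N7 forms, and the drawing shows nothing that breaks outright. As drawn, the step is a cycloaddition of an azide to a terminal alkyne that gives the 1,4-triazole.

Let us look at what stands around these atoms. C4 is the terminal alkyne carbon and carries its hydrogen. C3 is the inner alkyne carbon, and it is bonded to a carbon of the six-membered ring. That ring carbon also bears a ring nitrogen with its hydrogen, and it is double-bonded to the carbon that carries the cyclohexylmethyl ester group. The next ring carbon carries the hydroxyphenyl group. On the azide, N8 bears the methoxyphenyl ring, N6 is the central nitrogen and N7 is the terminal one. The product holds a five-membered triazole ring.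

So we have questions for the board. How far apart are the new partners at the saddle point? Does C4-N8 or C3-N7 have the shorter distance there? What has become of the triple bond and of the azide chain in that same picture? And how high does the barrier lie? Behind both energies and geometries stands OrbMol v2 (a neural network potential). The potential aims to copy ωB97M-V with def2-TZVPD. A small network taught on similar steps at the potential's target DFT level corrected both geometries and energies.

Distances come first. The saddle point shows C4-N8 of length 2.09 Å and C3-N7 at 2.19 Å. For comparison, the product has C4-N8 at 1.35 Å at the product end and C3-N7 at 1.36 Å at the product end of the path.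

Now the bond orders, with a note on them: bond orders (Wiberg) and charges were taken from GFN2-xTB. The two new bonds carry a C4-N8 bond order of 0.27 in the transition structure and a C3-N7 bond order of 0.23. In the reactant, C4-C3 is drawn as a triple bond. The saddle point gives it a C4-C3 bond order of 2.53 at the saddle. Turning to the azide chain, we read an N8-N6 bond order of 1.44 and an N6-N7 bond order of 2.10.

Then we come to the energies. For what follows, gas-phase electronic energy is meant, counted from the partners' complex. How high is the step? The calculation puts it at a 24.5 kcal/mol barrier. And where does the step come out? We find a -65.2 kcal/mol reaction energy, from one end of the path to the other. One conformer and arrangement of the partners was followed, and a lower one is not ruled out.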